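`CC(C)/[CH:8]=[S+:7]/[O-:2].C[C:6](C1CC1)=[CH2:3]>>CC(C)[C@H:8]1[S:7][O:2][CH2:3][C@@:6]1(C)C1CC1`

`CC(C)/[CH:8]=[S+:7]/[O-:2].C[C:6](c1ncco1)=[CH2:3]>>CC(C)[C@@H:8]1[S:7][O:2][CH2:3][C@:6]1(C)c1ncco1`

Each of the two reactions drawn here, read from left to right, is a 1,3-dipolar cycloaddition of a sulfine (a thiocarbonyl oxide) to an alkene.

One group is swapped between the two drawings: the cyclopropyl member has a cyclopropyl ring on C6, and the oxazol-2-yl member has an oxazol-2-yl ring on that same atom. Everything else is shared. The sulfine is the same molecule in both members: C8 is double-bonded to S7, S7 carries the positive charge, and O2, bonded to S7, carries the negative one. C8 also has one hydrogen and an isopropyl group. The alkene partner has its double bond between C6 and C3; C3 is a terminal methylene, and C6 bears a methyl group plus the varied group. The cyclopropyl group is a three-membered carbon ring. The oxazol-2-yl group is a five-membered ring, joined to C6 through the carbon between its oxygen and its nitrogen. Two bonds form, C8-C6 and O2-C3. C8-S7 drops to a single bond, and C6-C3 drops to a single bond. Note for later: the varied group is attached directly to C6, a reacting atom that gains a bond to C8. Each product is a neutral five-membered ring running C8, S7, O2, C3, C6, with C6 now bonded to four carbons.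

Gaps of 1.0 kcal/mol or less are left uncalled; for either member a barrier is the height above the separated molecules; one set of geometries, from the gas phase, serves both media; the kind of energy and the level stay the same throughout: electronic energy, at B3LYP-D3(BJ)/def2-SVP.

For the cyclopropyl member the barrier in the gas phase is 11.5 kcal/mol, for the oxazol-2-yl member it is 6.4 kcal/mol; the oxazol-2-yl member's is the lower by 5.1 kcal/mol.

The cyclopropyl member's barrier stands at 13.7 kcal/mol and the oxazol-2-yl member's at 9.5 kcal/mol in a conductor-like polarizable continuum model of acetonitrile, a gap of 4.2 kcal/mol with the oxazol-2-yl member as the lower.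

The change from the gas phase to the conductor-like model of acetonitrile moves the cyclopropyl member's barrier by +2.2 kcal/mol and the oxazol-2-yl member's by +3.1 kcal/mol: the gap (the oxazol-2-yl member's barrier less the cyclopropyl member's) goes from -5.1 kcal/mol to -4.2 kcal/mol and so moves by 0.9 kcal/mol.

Across 436 counted pairs of 356 reactions in this class, the median size of a barrier's move is 2.2 kcal/mol, that of a gap's move 0.7 kcal/mol; 1.1 kcal/mol or less holds for eight of ten gaps; where the gap is called in the gas phase, in 297 pairs, the order holds in the conductor-like model of acetonitrile in 252, turns in none and is too close to call in 45; the count holds this pair too.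

Turning to a further pair of the class, the gap in the conductor-like model of acetonitrile is estimated as the gap in the gas phase, plus or minus 1.1 kcal/mol in eight cases of ten; a barrier by itself moves by 2.2 kcal/mol in the median, at least twice as far as a gap (0.7 kcal/mol); these numbers are on the change of medium alone, not on how true the continuum model is.

Worked on this pair: a move of 0.9 kcal/mol, within the 1.1 kcal/mol that eight of ten keep; the pair's order holds: the oxazol-2-yl member has the lower barrier in the gas phase and in the conductor-like model of acetonitrile.

How often such an estimate holds was counted on some computed cases of the class; for further cases it may hold less often.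

Oxidised sulfur needs a larger basis than def2-SVP. Outside that comparison, on the same geometries, the more reliable ωB97M-V/def2-TZVP gives gas-phase barriers of 23.3 kcal/mol for the cyclopropyl member and 18.4 kcal/mol for the oxazol-2-yl member.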